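Start with the ring in which the bonds change: at the saddle point of `N[C:1](=[O:6])[CH:3](O)[NH2:2]>>N[C:1]1([NH2:2])[O:6][CH:3]1O` the reacting atoms C1, N2, C3 and O6 form a ring of four atoms. In this step a carbon-nitrogen bond forms, a carbon-oxygen bond forms, a carbon-nitrogen bond breaks and a carbon-oxygen double bond becomes a single bond; the steps of its class, steps that start from one molecule, taken from two public data sets and computed anew, all share this pattern of bonds between the same elements. The class takes in which changing bonds share an atom and leaves out all else in a structure; in size the members go up to 9 non-hydrogen atoms. What do you start from? One molecule, an open chain of two carbons. C1 is a carbonyl carbon: it holds O6 by a double bond and carries an amino group. Its neighbour C3 carries a hydrogen, a hydroxyl group and a second amino group, the one with nitrogen N2. How far apart are the atoms that must become bonded? N2 stands on C3, and C3 is joined directly to C1, so N2 and C1 are two bonds apart. O6 and C3 are also two bonds apart, through C1. Which bonds change, then? At N2, C3-N2 breaks and C1-N2 forms. At O6, C3-O6 forms and C1-O6 drops to a single bond. What is new in the product? A three-membered ring of two carbons and one oxygen. C1 bears two amino groups, C3 bears a hydroxyl group and a hydrogen, and O6 bridges the two carbons. Both barriers count from the minimum at the reactant end of the path, at B3LYP-D3(BJ)/def2-SVP in the gas phase, with geometries and harmonic frequencies of that level; in this class one molecule passes through the saddle point. The zero-point energy is the vibrational energy left at absolute zero; the saddle point's share less the starting point's is added to the electronic barrier. This step's barrier goes from 78.7 kcal/mol in electronic energy to 76.2 kcal/mol with zero-point energy: by -2.5 kcal/mol. 104 steps counted for the class: a median correction of -1.8 kcal/mol, four in five between -3.2 kcal/mol and -0.8 kcal/mol; this step's correction lies inside that range. For a further step of the class: its electronic barrier less 1.8 kcal/mol, margin 1.4 kcal/mol: enough in at least four of five counted steps. Here: 76.9 kcal/mol with the median correction, 76.2 kcal/mol by the calculation: 0.7 kcal/mol apart, inside the margin.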